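The forecaster thought at first sight of the structures that the two molecules would close a four-membered lactone ring in a two-plus-two cycloaddition.

What is there to work with? Partner A is `O=[C:5]=[CH:2]F`, which bears C2 and C5, and partner B is `COCC[CH:7]=[O:3]`, which bears O3 and C7. Partner A carries the fluorine on C2, and C5 is the central carbon of its cumulated double bonds. Partner B has C7 double-bonded to O3, with a methoxyethyl chain on C7. Two bonds form, C2-C7 and C5-O3. The product is drawn with C2-C5 and C7-O3 as single bonds.

What would the two new contacts look like at the saddle point? The forecaster judged C5 to be the electrophilic site of the cumulene and O3 to be the nucleophilic end of the carbonyl. It reasoned that the C5-O3 contact should already be a partial bond at the saddle point, while the C2-C7 contact should still be long.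

How high would the climb be? The forecaster expected the fluorine on C2 to make C5 more electrophilic and to lower the barrier. It reasoned that the methoxyethyl chain would be a spectator. It expected a twisted approach, a loss of entropy and a reorganisation of the cumulene to work against the help from the fluorine.

And where on the path would the saddle point lie? The forecaster concluded that one bond well advanced and another barely begun would put the transition state central on the path.

The calculation takes up these questions one at a time, beginning with the shape of the path. The path has a single stage.

At its saddle point the optimised structure has C2-C7 measuring 2.41 Å at the transition state. The forecast of 2.35 Å for C2-C7 is 0.06 Å shorter than the calculated value and counts as a hit. Turning to the other new bond, the same structure has C5-O3 measuring 1.79 Å. The forecast of 1.75 Å for C5-O3 is 0.04 Å shorter than the calculated value and counts as a hit. For scale, the finished ring has C2-C7 measuring 1.54 Å at the product end of the path and C5-O3 measuring 1.37 Å.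

What does it cost to bring the partners into this shape? Barriers are counted from the separated molecules; unless something else is named they are given in free energy (harmonic, 1 M), in the gas phase, at ωB97M-V/def2-TZVP//B3LYP-D3(BJ)/def2-SVP. The electronic distortion energy of partner A at B3LYP-D3(BJ)/def2-SVP in the gas phase, 15.7 kcal/mol, is larger than that of partner B, 4.4 kcal/mol. Once the distorted partners are allowed to interact, the 15.7 kcal/mol of electronic energy to distort partner A, the 4.4 kcal/mol of electronic energy to distort partner B and the electronic interaction energy of -15.5 kcal/mol between them add up to the barrier of 4.6 kcal/mol in electronic energy above the separated molecules at B3LYP-D3(BJ)/def2-SVP in the gas phase.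

The free-energy barrier remains, and with it the question of how much it moves from one functional to another. Keeping the structures of the saddle point and of the minima on both sides as B3LYP-D3(BJ)/def2-SVP gave them, the barrier in free energy (harmonic, 1 M) above the separated molecules in the gas phase is 17.4 kcal/mol at B3LYP-D3(BJ)/def2-SVP, 16.7 kcal/mol at B3LYP-D3(BJ)/6-31G(d), 23.7 kcal/mol at M06-2X/def2-TZVP, 24.1 kcal/mol at ωB97X-D/def2-TZVP and 22.5 kcal/mol at ωB97M-V/def2-TZVP. The blind forecast of 31.0 kcal/mol for the barrier in free energy (harmonic, 1 M) above the separated molecules at ωB97M-V/def2-TZVP//B3LYP-D3(BJ)/def2-SVP in the gas phase lies 8.5 kcal/mol over the calculated value.

How does the step end? The whole reaction comes out with a reaction energy in free energy (harmonic, 1 M) between the separate, relaxed molecules of the two sides at ωB97M-V/def2-TZVP//B3LYP-D3(BJ)/def2-SVP in the gas phase that comes to -30.3 kcal/mol.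

Which way does charge pass between the partners on the way up? The frontier orbitals can be paired across the two molecules in two ways. The gap from the HOMO of partner B to the LUMO of partner A at B3LYP-D3(BJ)/def2-SVP, 4.7 eV, is smaller than the gap from the HOMO of partner A to the LUMO of partner B at B3LYP-D3(BJ)/def2-SVP, 5.9 eV. For the charges and bonds that follow, the bond orders are of Wiberg's kind, in the IAO basis and the charges are IAO charges, at B3LYP-D3(BJ)/def2-SVP. Partner A has taken up 0.06 e of charge at the transition state, and partner B has given up 0.06 e of charge at the transition state. Atom by atom, the path starts with a charge of 0.28 e on C7 at the reactant end of the path and reaches a charge of 0.22 e on C7 at the transition state. At the ketene end it starts with a charge of 0.39 e on C5 at the reactant end of the path and reaches a charge of 0.41 e on C5 at the transition state.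

How far have the bonds come at the saddle point? The bond order of C2-C7 at the transition state, 0.24, is smaller than that of C5-O3, 0.42. The two bonds drawn double in the partners show C2-C5 with a bond order of 1.39 at the transition state and C7-O3 with a bond order of 1.48. Counted against the whole change, C2-C7 stands at 25% of its change in bond order, and C5-O3 stands at 40% of its change in bond order. On average the two forming bonds stand at 32% of their change in bond order. As to the place of the saddle point on the path, the blind forecast that the transition state would be central does not hold: the saddle point is early.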